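`CC[C@@H:3](CC(C)C)[C:5](=O)[CH:4]=[N+:7]=[N-:1]>>CC[C@@H:3](CC(C)C)[CH:4]=[C:5]=O.[N:7]#[N:1]`

`CC[C@@H:3](Cc1ccccc1)[C:5](=O)[CH:4]=[N+:7]=[N-:1]>>CC[C@@H:3](Cc1ccccc1)[CH:4]=[C:5]=O.[N:7]#[N:1]`

As drawn, from left to right, either reaction is a Wolff rearrangement.

What stays the same in the isobutyl member and the benzyl member is the reacting core: a diazo ketone whose carbonyl carbon C5 stands between the diazo carbon C4 and the stereocentre C3. C4 carries one hydrogen and the nitrogen chain N7-N1, with a formal positive charge on N7 and a formal negative charge on N1. C5 carries the carbonyl oxygen. C3 carries a hydrogen and an ethyl group in both members.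

The same bonds change in the two reactions. C3-C5 breaks and C3-C4 forms, so C3 ends up bonded to the former diazo carbon. C4-N7 breaks, and N7 and N1 leave as dinitrogen, drawn with a triple bond. C5-C4 rises to a double bond. The carbonyl oxygen stays on C5, so the organic product of each reaction is a ketene, and dinitrogen is the second product.

The one group that is changed is the remaining substituent on C3: an isobutyl group in the isobutyl member, a benzyl group in the benzyl member. It sits directly on C3, an atom that gains one bond and loses another in the reaction. Each group is joined to C3 through a methylene carbon, which bears an isopropyl unit in the isobutyl member and a phenyl ring in the benzyl member.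

For either member a barrier is the height above the reactant at its lowest located minimum; gaps of 1.0 kcal/mol or less are left uncalled; electronic energy and the gas phase apply to every barrier here; each structure is the one optimised at B3LYP-D3(BJ)/def2-SVP, whatever the level of its energy. For the isobutyl member the barrier at B3LYP-D3(BJ)/def2-SVP is 41.8 kcal/mol, for the benzyl member it is 50.1 kcal/mol; the gap is 8.3 kcal/mol, and the lower barrier is the isobutyl member's. The isobutyl member's barrier stands at 37.1 kcal/mol and the benzyl member's at 45.2 kcal/mol at B3LYP-D3(BJ)/def2-TZVP; the gap is 8.1 kcal/mol, and the lower barrier is the isobutyl member's. Set against B3LYP-D3(BJ)/def2-SVP, B3LYP-D3(BJ)/def2-TZVP moves the isobutyl member's barrier by -4.7 kcal/mol and the benzyl member's by -4.9 kcal/mol; the gap, the benzyl member's barrier less the isobutyl member's, goes from +8.3 kcal/mol to +8.1 kcal/mol: a move of 0.2 kcal/mol. Across 135 counted pairs of 108 reactions in this class, the median size of a barrier's move is 5.9 kcal/mol, that of a gap's move 0.6 kcal/mol; 1.1 kcal/mol or less is the move of eight gaps in ten; the order that is called at B3LYP-D3(BJ)/def2-SVP, in 64 pairs, stands at B3LYP-D3(BJ)/def2-TZVP in 52, is turned round in none and is too close to call in 12; this pair is one of those counted. With a further pair of the class in view, carry the gap over from B3LYP-D3(BJ)/def2-SVP to B3LYP-D3(BJ)/def2-TZVP unchanged and allow 1.1 kcal/mol, which covers eight cases of ten; a barrier by itself moves by 5.9 kcal/mol in the median, at least twice as far as a gap (0.6 kcal/mol); these numbers are on the change of level alone, not on how true either level is. With 0.2 kcal/mol, the move of this pair's gap lies within the allowance of 1.1 kcal/mol; the isobutyl member has the lower barrier at B3LYP-D3(BJ)/def2-SVP and at B3LYP-D3(BJ)/def2-TZVP alike: the order holds.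

How often such an estimate holds was counted on some computed cases of the class; for further cases it may hold less often.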